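The forecaster saw the drawn structures and the bonds that change, and it saw no number from any calculation. What can be read off those drawings? Drawn out, the step is `Fc1cccc([N:9]=[N+:7]=[N-:3])c1.CS(=O)(=O)[C:5](C)=[CH2:1]>>CS(=O)(=O)[C@@:5]1(C)[N:3]=[N:7][N:9](c2cccc(F)c2)[CH2:1]1`. As drawn, from left to right, this step is a 1,3-dipolar cycloaddition of an azide to an alkene. Partner A is `[N-:3]=[N+:7]=[N:9]c1cccc(F)c1`, which bears N3, N7 and N9, and partner B is `[CH2:1]=[C:5](C)S(C)(=O)=O`, which bears C1 and C5. The azide chain runs N9, N7, N3, with the aryl ring on N9. In the alkene, C1 is a bare methylene end, while C5 carries a methyl group and the methylsulfonyl group. Two bonds must form, N9-C1 and N3-C5. The product has a five-membered ring that runs N3, N7, N9, C1, C5, with a double bond left between N3 and N7. None of this tells how far apart those atoms stand at the saddle point, how much bond exists there, or how high that point lies.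

Those gaps had to be filled by reasoning alone. The forecaster reasoned that the sulfonyl group would polarise the alkene and make C5 the site for N3 to attack, but it mistook C5 for the electrophilic end, which in a vinyl sulfone is the far carbon, C1. It expected the two substituents on C5 to keep N3-C5 somewhat long at the transition state. The forecaster expected the N9-C1 bond at the bare methylene carbon to form more readily and to be the shorter of the two. The forecaster expected the sulfonyl group to lower the barrier below that of a simple alkene. It expected the substituents on C5 and the lost azide conjugation to raise it again. The forecaster judged that the transition state would be central, with both bonds still beyond their final lengths.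

Each of these items needs its own number. The first thing to know is where the atoms stand at the saddle point. The optimised transition state has an N9-C1 distance of 2.13 Å at the transition state; the forecast of 2.10 Å for N9-C1 came out 0.03 Å too short, which counts as a hit. At the other new bond, the structure shows an N3-C5 distance of 2.20 Å; the forecast of 2.30 Å for N3-C5 came out 0.10 Å too long, which counts as a hit. What are those distances to be measured against? Beside them stand an N9-C1 distance of 1.46 Å at the product end of the path and an N3-C5 distance of 1.47 Å.

A distance alone leaves open how much bond exists at that point, so a second measure is needed. By bond order is meant the Wiberg bond order in the IAO basis, by charge the IAO charge, at B3LYP-D3(BJ)/def2-SVP. The new bonds stand at a bond order of 0.33 for N9-C1 at the transition state and a bond order of 0.32 for N3-C5. Inside the two partners, the same point has a bond order of 1.41 for N9-N7, a bond order of 1.54 for C1-C5 and a bond order of 2.11 for N3-N7. How far has each new bond come on its way? N9-C1 has made 34% of its change in bond order, and N3-C5 has made 32% of its change in bond order. Does one bond run ahead of the other? N9-C1 and N3-C5 are about equally far along at the transition state, and along the path N9-C1 and N3-C5 change together. What shape does the path have between its ends? Along the path the bonds change in one stage. One figure remains for the pair. The two forming bonds have made 33% of their change in bond order on average at the transition state. The blind forecast that the transition state would be central does not hold: the transition state is early.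

The orbitals come next. The calculation places the HOMO of partner A at -6.6 eV at B3LYP-D3(BJ)/def2-SVP and the LUMO of partner A at -1.3 eV at B3LYP-D3(BJ)/def2-SVP. Beside them lie the HOMO of partner B at -7.7 eV at B3LYP-D3(BJ)/def2-SVP and the LUMO of partner B at -1.0 eV at B3LYP-D3(BJ)/def2-SVP. Which pairing of filled and empty orbital lies closer? The gap from the HOMO of partner B to the LUMO of partner A at B3LYP-D3(BJ)/def2-SVP, 6.4 eV, is larger than the gap from the HOMO of partner A to the LUMO of partner B at B3LYP-D3(BJ)/def2-SVP, 5.6 eV.

Only the energies are left. The setting, unless another is named: electronic energy, ωB97M-V/def2-TZVP//B3LYP-D3(BJ)/def2-SVP, the gas phase, with a barrier measured from the complex of the two partners. What separates the two ends of the path? The calculation gives a reaction energy that comes to -27.3 kcal/mol between the minima at the two ends of the path, in electronic energy at ωB97M-V/def2-TZVP//B3LYP-D3(BJ)/def2-SVP in the gas phase. And how high is the pass on the way there? The climb comes out as a barrier of 23.5 kcal/mol above the complex of the two partners, in electronic energy at ωB97M-V/def2-TZVP//B3LYP-D3(BJ)/def2-SVP in the gas phase. The blind forecast of 20.0 kcal/mol for the barrier in electronic energy above the complex of the two partners at ωB97M-V/def2-TZVP//B3LYP-D3(BJ)/def2-SVP in the gas phase came out 3.5 kcal/mol too low.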